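`C=[CH:4][CH:9](C)[NH:8][C:6](=O)[OH:3]`

Let us start with the bonds. O3-H3 breaks, C4-H3 forms, C9-C4 breaks and N8-C6 breaks. That is the whole ledger of bonds made and cut, and we can read it straight off the labelled reaction, `C=[CH:4][CH:9](C)[NH:8][C:6](=O)[OH:3]>>[H]/[N:8]=[CH:9]\C.O=[C:6]=[O:3].C=[CH2:4]`.

Now we look at what is joined to what in the reactant `C=[CH:4][CH:9](C)[NH:8][C:6](=O)[OH:3]`. H3 sits on O3, the hydroxyl oxygen of the acid group. O3 is bonded to C6, the carbonyl carbon, and C6 is bonded to N8. N8 carries its own hydrogen and is bonded to C9, which bears a methyl group and the vinyl group through C4. We walk around: H3, O3, C6, N8, C9, C4, and then back to H3 once the new bond is drawn. At the saddle point the reacting atoms form a ring of six atoms, and we have just named them.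

What falls out of that ring? C6 keeps its carbonyl oxygen, and C6-O3 rises to a double bond, which gives us `O=[C:6]=[O:3]`. C9-N8 rises to a double bond, which gives us the imine `[H]/N=C\C`. C4 takes H3 along with its methylene neighbour and leaves as `C=C`. One molecule becomes three fragments in the same step.

The questions for the board are then these. How high is the saddle point above the reactant minimum, and where do the three fragments end up in energy? And how much does the answer move when we keep the geometries and change the level?

Here we need a convention for the board: energies are given in electronic energy at B3LYP-D3(BJ)/def2-SVP in the gas phase, unless something else is named, and a barrier is counted from the minimum at the reactant end of the path.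

For the level of the geometries themselves, the calculation gives a 55.2 kcal/mol barrier in electronic energy above the minimum at the reactant end of the path at B3LYP-D3(BJ)/def2-SVP in the gas phase. For the far end of the path it gives a reaction energy in electronic energy between the minima at the two ends of the path at B3LYP-D3(BJ)/def2-SVP in the gas phase that comes to 14.9 kcal/mol.

Now we go through the other levels in turn. We begin with the same basis set, where the calculation gives a 55.4 kcal/mol barrier in electronic energy above the minimum at the reactant end of the path at B3LYP/def2-SVP//B3LYP-D3(BJ)/def2-SVP in the gas phase. Set against B3LYP-D3(BJ)/def2-SVP, B3LYP/def2-SVP//B3LYP-D3(BJ)/def2-SVP moves the barrier, counted from the minimum at the reactant end of the path, by 0.2 kcal/mol, which counts as about the same, both in electronic energy in the gas phase. The fragments there come out with a reaction energy in electronic energy between the minima at the two ends of the path at B3LYP/def2-SVP//B3LYP-D3(BJ)/def2-SVP in the gas phase that comes to 11.5 kcal/mol.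

Next on the board the calculation gives a 62.1 kcal/mol barrier in electronic energy above the minimum at the reactant end of the path at M06-2X/def2-TZVP//B3LYP-D3(BJ)/def2-SVP in the gas phase. Set against B3LYP-D3(BJ)/def2-SVP, M06-2X/def2-TZVP//B3LYP-D3(BJ)/def2-SVP raises the barrier, counted from the minimum at the reactant end of the path, by 6.9 kcal/mol, both in electronic energy in the gas phase. Across the path we get a reaction energy in electronic energy between the minima at the two ends of the path at M06-2X/def2-TZVP//B3LYP-D3(BJ)/def2-SVP in the gas phase that comes to 16.5 kcal/mol.

For the remaining level the calculation gives a 61.4 kcal/mol barrier in electronic energy above the minimum at the reactant end of the path at ωB97M-V/def2-TZVP//B3LYP-D3(BJ)/def2-SVP in the gas phase, and across the path a reaction energy in electronic energy between the minima at the two ends of the path at ωB97M-V/def2-TZVP//B3LYP-D3(BJ)/def2-SVP in the gas phase that comes to 14.5 kcal/mol. Set against B3LYP-D3(BJ)/def2-SVP, ωB97M-V/def2-TZVP//B3LYP-D3(BJ)/def2-SVP raises the barrier, counted from the minimum at the reactant end of the path, by 6.2 kcal/mol, both in electronic energy in the gas phase.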